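`[H]/[O+:5]=[C-:6]/[CH2:2][C:3](=O)ON`

Student: How much does the barrier of this acyl shift move when the same saddle point is taken to other levels of theory?

Tutor: Start with the ring in which the bonds change. At the saddle point the reacting atoms C2, C3 and C6 form a ring of three atoms, and the bond that breaks and the bond that forms in this step both lie among them. The reactant is `[H]/[O+:5]=[C-:6]/[CH2:2][C:3](=O)ON`. In it, the methylene carbon C2 stands between C6, the carbon that carries the formal negative charge next to the protonated O5, and the carbonyl carbon C3 of the ester group. The product is `NO[C:3](=O)[C:6]([OH:5])=[CH2:2]`. Reading one structure against the other, the ester carbon changes its neighbour: C3-C2 breaks and C3-C6 forms. The bond C6-C2, drawn single in the reactant, rises to a double bond, and C6-O5, drawn double, drops to a single bond. The formal charges on O5 and C6 are gone in the product, which is drawn as a neutral enol with a terminal methylene end.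

The saddle point and the minima on both sides of it were optimised at B3LYP-D3(BJ)/def2-SVP in the gas phase. Every other level is a single point on those geometries. Two questions are open. How high is the climb to the three-atom ring at each level? And how many kilocalories lie between the geometry's own level and each of the others?

A convention comes in ahead of the energies: what follows is electronic energy at B3LYP-D3(BJ)/def2-SVP in the gas phase wherever nothing else is named, with each barrier counted from the minimum at the reactant end of the path.

For the climb itself, the calculation gives a barrier of 23.0 kcal/mol in electronic energy above the minimum at the reactant end of the path at B3LYP-D3(BJ)/def2-SVP in the gas phase. With the first of the other functionals, the calculation gives a barrier of 24.4 kcal/mol in electronic energy above the minimum at the reactant end of the path at M06-2X/def2-TZVP//B3LYP-D3(BJ)/def2-SVP in the gas phase. With the second, it gives a barrier of 26.0 kcal/mol in electronic energy above the minimum at the reactant end of the path at ωB97M-V/def2-TZVP//B3LYP-D3(BJ)/def2-SVP in the gas phase.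

Now the energy between the two ends of the path, in the same order of levels. The calculation gives a reaction energy of -48.5 kcal/mol in electronic energy between the minima at the two ends of the path at B3LYP-D3(BJ)/def2-SVP in the gas phase. Next comes a reaction energy of -46.2 kcal/mol in electronic energy between the minima at the two ends of the path at M06-2X/def2-TZVP//B3LYP-D3(BJ)/def2-SVP in the gas phase. The third value is a reaction energy of -43.5 kcal/mol in electronic energy between the minima at the two ends of the path at ωB97M-V/def2-TZVP//B3LYP-D3(BJ)/def2-SVP in the gas phase.

That leaves your actual question, the shifts of the barrier against the geometry's own level. According to the calculation, going from B3LYP-D3(BJ)/def2-SVP to M06-2X/def2-TZVP//B3LYP-D3(BJ)/def2-SVP, in electronic energy in the gas phase, raises the barrier, counted from the minimum at the reactant end of the path, by 1.4 kcal/mol. Likewise, going from B3LYP-D3(BJ)/def2-SVP to ωB97M-V/def2-TZVP//B3LYP-D3(BJ)/def2-SVP, in electronic energy in the gas phase, raises the barrier, counted from the minimum at the reactant end of the path, by 3.1 kcal/mol.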